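Question: for the ring opening `C[C@@H:3]1OC[O:1][CH2:8]1>>C[CH2:3]OC[O+:1]=[CH-:8]`, what would one forecast from the structures alone for the barrier, for the lengths of C3-H8 and C3-C8 at the transition state and for its position on the path, and what does the calculation give?

The forecaster thought at once of a fragmentation of the five-membered ring joined to a shift of a hydrogen atom. The structures as drawn allow that reading. In the reactant `C[C@H:3]1[CH2:8][O:1]CO1`, C3 carries the methyl group and sits next to C8 in the ring, and C8 is bonded to O1 and to H8. In the product `[CH-:8]=[O+:1]CO[CH2:3]C` the ring is open. C3-C8 breaks, C8-H8 breaks and C3-H8 forms, so C3 becomes part of an ethyl group and C8 stays bonded to O1, drawn with a formal negative charge beside a formal positive charge on O1. The three reacting atoms C3, C8 and H8 form a ring of three atoms at the transition state.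

The forecaster reasoned that one bond to hydrogen would only be traded for another while a carbon-carbon bond would disappear without any strong new bond in return. It reasoned that C8 would be left as a two-coordinate carbon, supported only by the lone pair of the neighbouring oxygen. The product was therefore expected to lie high above the reactant, and the transition state was expected to look like the product. The forecaster judged such a step to be among the hardest that a saturated ring could undergo, so it expected a barrier beyond the reach of ordinary thermal reactions. For the geometry, the forecaster expected the carbon-carbon bond to be largely broken at the saddle point. It expected the new bond from C3 to H8 to be still stretched beyond a normal bond of its kind.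

Now the geometry of the calculation. The ring bond starts from a C3-C8 distance of 1.54 Å at the reactant end of the path, and the hydrogen starts from a C8-H8 distance of 1.11 Å. The saddle point shows C3-H8 at 1.35 Å and C8-H8 at 1.29 Å and C3-C8 at 2.30 Å at the transition state. For the two bonds to the hydrogen, C8-H8 at the transition state, 1.29 Å, is shorter than C3-H8, 1.35 Å. The path ends with a C3-H8 distance of 1.11 Å at the product end of the path.

How far has each bond changed at that point? Here by bond order is meant the Wiberg bond order in the IAO basis, by charge the IAO charge, at B3LYP-D3(BJ)/def2-SVP. The calculation gives a C3-C8 bond order of 0.40 at the transition state, beside a C3-H8 bond order of 0.42 and a C8-H8 bond order of 0.52. For the bond to oxygen it gives a C8-O1 bond order of 1.18. In terms of progress, C3-C8 stands at 59% of its change in bond order, while C3-H8 stands at 44% of its change in bond order. Over the whole set, on average the three forming and breaking bonds stand at 49% of their change in bond order. The calculation also gives a synchronicity of 0.90 at the transition state, and along the path the bonds change in one stage. On the carbon that keeps the oxygen, the calculation finds -0.05 e on C8 at the reactant end of the path and -0.20 e on C8 at the transition state.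

Then the energies: energies are given in electronic energy at ωB97M-V/def2-TZVP//B3LYP-D3(BJ)/def2-SVP in the gas phase, unless something else is named, and a barrier is counted from the minimum at the reactant end of the path. For the climb the calculation gives a barrier of 83.9 kcal/mol in electronic energy above the minimum at the reactant end of the path at ωB97M-V/def2-TZVP//B3LYP-D3(BJ)/def2-SVP in the gas phase. For the step as a whole it gives a reaction energy of 68.2 kcal/mol in electronic energy between the minima at the two ends of the path at ωB97M-V/def2-TZVP//B3LYP-D3(BJ)/def2-SVP in the gas phase.

The verdicts follow, guess by guess. On the height of the climb, the blind forecast of 85.0 kcal/mol for the barrier in electronic energy above the minimum at the reactant end of the path at ωB97M-V/def2-TZVP//B3LYP-D3(BJ)/def2-SVP in the gas phase came out 1.1 kcal/mol too high, which counts as a hit. On the new bond to hydrogen, the blind forecast of 1.35 Å for C3-H8 at the transition state came out exactly right, which counts as a hit. On the opening ring bond, the forecast of 2.25 Å for C3-C8 came out 0.05 Å too short, which counts as a hit. On the place of the saddle point along the path, the blind forecast that the transition state would be late does not hold: the transition state is central.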